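Let us start with what is on the board: a five-membered carbon ring carrying two substituents, a silyl group and a trimethylsilylmethyl group. The step as drawn is `C[Si](C)(C)C[C:5]1=[CH:1][C@@H:6]([SiH3:8])[CH:4]=[CH:2]1>>C[Si](C)(C)C[C:5]1=[CH:2][C@H:4]([SiH3:8])[CH:6]=[CH:1]1`. On the left, the silyl group sits on C6, the one saturated ring carbon, which also carries a hydrogen. C6 has two ring neighbours, C1 and C4, and each of them is a double-bond carbon: C1 is double bonded to C5, and C4 to C2. The trimethylsilylmethyl group stands on C5, so it is one atom away from C6 by way of C1. C2 carries only a hydrogen.

Now we compare the two sides of the arrow. On the right the silyl group stands on C4, and C4 is the saturated ring carbon. So Si8-C4 forms and Si8-C6 breaks. C6-C1 rises to a double bond and C2-C5 rises to a double bond, while C4-C2 and C5-C1 each drop to a single bond. C5 keeps its substituent and stays a double-bond carbon on both sides of the arrow.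

The step drawn here, read from left to right, is a [1,5]-sigmatropic shift of a silyl group around a cyclopentadiene ring.

Before we touch any numbers, let us hear what a forecaster reasoned from the structures alone. The forecaster reasoned that a large silicon atom with a long, polarizable bond to carbon could stay partly bonded to two carbons at once. The forecaster expected an easy migration and estimated the barrier from that ease. It judged that the group on C5 would shift the electronics only mildly. The forecaster reasoned that two structures of the same type should lie close in energy, so the transition state should stand midway. It concluded that silicon would bridge C4 and C6 evenly and that the breaking and forming bonds would change in concert. The path would then run as a single smooth stage with one saddle and no intermediate.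

So let us walk the path from the reactant end, and we need two conventions on the board to do it. For the changing bonds, by bond order is meant the Wiberg bond order in the IAO basis. Throughout, barriers are counted from the minimum at the reactant end of the path; unless something else is named they are given in electronic energy, in the gas phase, at B3LYP-D3(BJ)/def2-SVP.

Silicon and the ring carbons C4 and C6 are what we watch: at 2% of the stretch of the path in which the bonds change the electronic energy at B3LYP-D3(BJ)/def2-SVP in the gas phase is 2.9 kcal/mol above the minimum at the reactant end of the path, with Si8-C4 at 2.55 Å (bond order 0.08), Si8-C6 at 1.94 Å (0.78).

The next thing to look at is the same pair of contacts at the saddle of the path. Where does the transition state lie? The transition state lies at 50% of the stretch of the path in which the bonds change. Silicon and its contacts with C4 and C6 are again what we read there: at 50% of the stretch of the path in which the bonds change the electronic energy at B3LYP-D3(BJ)/def2-SVP in the gas phase is 14.8 kcal/mol above the minimum at the reactant end of the path, with Si8-C4 at 2.15 Å (bond order 0.44), Si8-C6 at 2.15 Å (0.44).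

The point at 50% of that stretch is not the path's end: its energy stands 14.8 kcal/mol above the minimum at the product end of the path. The calculation finds a reaction energy of 0.0 kcal/mol in electronic energy between the minima at the two ends of the path at B3LYP-D3(BJ)/def2-SVP in the gas phase.

How high is the climb, then? Along the path it comes out as a barrier of 14.8 kcal/mol in electronic energy above the minimum at the reactant end of the path at B3LYP-D3(BJ)/def2-SVP in the gas phase. Beside that figure stands a barrier of 13.7 kcal/mol in electronic energy above the minimum at the reactant end of the path at ωB97M-V/def2-TZVP//B3LYP-D3(BJ)/def2-SVP in the gas phase. On the height of the climb, the blind forecast of 14.0 kcal/mol for the barrier in electronic energy above the minimum at the reactant end of the path at B3LYP-D3(BJ)/def2-SVP in the gas phase was 0.8 kcal/mol too low, which counts as a hit.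

The blind forecast that the transition state would be central holds: judged by how far the bond changes have come, the transition state is central. As for the shape of the profile, the forecast that the path would run in one stage holds: the path runs in one stage.

One question is left on the board. Do the two silicon bonds change in concert, or one after the other? Si8-C4 is half changed at 50% of the stretch of the path in which the bonds change. Si8-C6 is half changed at 50% of that stretch. The blind forecast that the two bonds would change together along the path is left without a verdict here.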